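`F[C:8]([CH:2]=[CH2:7])=[CH2:6].O=C/[CH:9]=[CH:1]/c1ccco1`

Let us put the bonds on the board. C7-C1 forms and C6-C9 forms; these are the two new bonds between the diene `F[C:8]([CH:2]=[CH2:7])=[CH2:6]` and the alkene `O=C/[CH:9]=[CH:1]/c1ccco1`. Within the diene, C7-C2 drops to a single bond, C8-C6 drops to a single bond, and C2-C8 rises to a double bond. In the alkene, C1-C9 drops to a single bond. C8 carries the fluorine, C1 the furyl ring, C9 the aldehyde group. The product is `O=C[C@H:9]1[CH2:6][C:8](F)=[CH:2][CH2:7][C@@H:1]1c1ccco1`, a cyclohexene as drawn.

At the saddle point the reacting atoms form a ring of six atoms, the diene is s-cis and the approach is exo. The saddle point and the minima on both sides are optimised at B3LYP-D3(BJ)/def2-SVP in the gas phase, and every other level we name is a single point on those structures.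

What do we want to know? How high is the barrier at the geometry's own level? What do the other levels make of the same structures? And how far does each number stand from the first?

Before any energy goes on the board, our convention: unless something else is named, an energy here is an electronic energy at B3LYP-D3(BJ)/def2-SVP in the gas phase, and a barrier is counted from the separated molecules.

Now the barriers, one name after another: keeping the structures of the saddle point and of the minima on both sides as B3LYP-D3(BJ)/def2-SVP gave them, the barrier in electronic energy above the separated molecules in the gas phase is 15.2 kcal/mol at B3LYP-D3(BJ)/def2-SVP, 14.9 kcal/mol at B3LYP-D3(BJ)/6-31G(d), 19.7 kcal/mol at B3LYP-D3(BJ)/def2-TZVP, 20.8 kcal/mol at ωB97M-V/def2-TZVP, 20.4 kcal/mol at ωB97X-D/6-311+G(d,p) and 18.0 kcal/mol at ωB97X-D/def2-SVP.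

The reaction energies get their own corner. At the geometry's own level we have a reaction energy in electronic energy between the separate, relaxed molecules of the two sides at B3LYP-D3(BJ)/def2-SVP in the gas phase that comes to -36.5 kcal/mol. Next we write down a reaction energy in electronic energy between the separate, relaxed molecules of the two sides at B3LYP-D3(BJ)/6-31G(d)//B3LYP-D3(BJ)/def2-SVP in the gas phase that comes to -36.0 kcal/mol. Then comes a reaction energy in electronic energy between the separate, relaxed molecules of the two sides at B3LYP-D3(BJ)/def2-TZVP//B3LYP-D3(BJ)/def2-SVP in the gas phase that comes to -28.5 kcal/mol. Under it we note a reaction energy in electronic energy between the separate, relaxed molecules of the two sides at ωB97M-V/def2-TZVP//B3LYP-D3(BJ)/def2-SVP in the gas phase that comes to -40.8 kcal/mol. Beside that stands a reaction energy in electronic energy between the separate, relaxed molecules of the two sides at ωB97X-D/6-311+G(d,p)//B3LYP-D3(BJ)/def2-SVP in the gas phase that comes to -41.5 kcal/mol. The corner closes with a reaction energy in electronic energy between the separate, relaxed molecules of the two sides at ωB97X-D/def2-SVP//B3LYP-D3(BJ)/def2-SVP in the gas phase that comes to -47.0 kcal/mol.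

Now the shifts of the barrier, in the same order of levels. Set against B3LYP-D3(BJ)/def2-SVP, B3LYP-D3(BJ)/6-31G(d)//B3LYP-D3(BJ)/def2-SVP moves the barrier, counted from the separated molecules, by 0.3 kcal/mol, which counts as about the same, both in electronic energy in the gas phase. Set against B3LYP-D3(BJ)/def2-SVP, B3LYP-D3(BJ)/def2-TZVP//B3LYP-D3(BJ)/def2-SVP raises the barrier, counted from the separated molecules, by 4.5 kcal/mol, both in electronic energy in the gas phase. Set against B3LYP-D3(BJ)/def2-SVP, ωB97M-V/def2-TZVP//B3LYP-D3(BJ)/def2-SVP raises the barrier, counted from the separated molecules, by 5.6 kcal/mol, both in electronic energy in the gas phase. Set against B3LYP-D3(BJ)/def2-SVP, ωB97X-D/6-311+G(d,p)//B3LYP-D3(BJ)/def2-SVP raises the barrier, counted from the separated molecules, by 5.3 kcal/mol, both in electronic energy in the gas phase. Set against B3LYP-D3(BJ)/def2-SVP, ωB97X-D/def2-SVP//B3LYP-D3(BJ)/def2-SVP raises the barrier, counted from the separated molecules, by 2.8 kcal/mol, both in electronic energy in the gas phase.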